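In this case the forecaster had the structures, the list of bonds that change, the level of theory and the medium, but no number from the calculation. The step as drawn is `C/[C:5](N)=[NH+:6]\[C-:7](C)N.[CH4:8]>>C[C:5](N)([NH:6][CH:7](C)N)[CH3:8]`. Here partner A is `C/[C:5](N)=[NH+:6]\[C-:7](C)N`, which bears C5, N6 and C7, and partner B is `[CH4:8]`, which bears H8 and C8. Partner B is methane. In partner A, C5 carries a methyl group and an amino group and is doubly bonded to N6, which bears the positive formal charge. C7, on the other side of N6, carries a methyl group, an amino group and the negative formal charge. As drawn, C7-H8 and C5-C8 form, C8-H8 breaks, and the C5-N6 double bond drops to a single bond.

The forecaster reasoned that one transition state would split the C8-H8 bond heterolytically, with H8 going to C7 as a proton and C8 binding to the electrophilic C5. The forecaster judged methane the worst possible partner for such a step, since its carbon-hydrogen bond should be strong, nonpolar and unactivated. It expected much stretching of that bond before either new bond gained strength. The forecaster thought a strongly downhill step would pull the barrier down, but it reasoned that this would not cancel the cost. It reasoned that the amino groups on C5 and C7 would soften the electrophilicity of C5 and raise the barrier slightly. The forecaster concluded with one figure for the barrier.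

For the geometry, the forecaster expected proton transfer to the strongly basic C7 to lead and the carbon-carbon bond to lag, so the transition state should be asynchronous. It guessed a length for C8-H8, expected to be already stretched, and one for C5-C8, expected to be still long. The forecaster pictured a geometry leaning toward the reactant side in the carbon-carbon coordinate and advanced in hydrogen motion. It judged the transition state central.

The calculation can now be taken up point by point, and what follows is electronic energy at ωB97M-V/def2-TZVP on geometries from B3LYP-D3(BJ)/def2-SVP in the gas phase wherever nothing else is named, with each barrier counted from the complex of the two partners. The saddle point has a single imaginary frequency of 1215i cm-1. Along the path the bonds change in one stage. The step as a whole comes with a -51.8 kcal/mol reaction energy in electronic energy between the minima at the two ends of the path at ωB97M-V/def2-TZVP//B3LYP-D3(BJ)/def2-SVP in the gas phase.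

Next comes the height of the climb. On the geometries optimised at B3LYP-D3(BJ)/def2-SVP, the saddle point's and those of the minima on both sides, the barrier in electronic energy above the complex of the two partners in the gas phase comes to 28.4 kcal/mol at B3LYP-D3(BJ)/def2-SVP, 29.2 kcal/mol at M06-2X/def2-TZVP and 26.9 kcal/mol at ωB97M-V/def2-TZVP. The blind forecast of 38.0 kcal/mol for the barrier in electronic energy above the complex of the two partners at ωB97M-V/def2-TZVP//B3LYP-D3(BJ)/def2-SVP in the gas phase came out 11.1 kcal/mol too high.

The cost of reaching the saddle point can be viewed partner by partner. Divided in this way, the electronic distortion energy of partner B at B3LYP-D3(BJ)/def2-SVP in the gas phase, 34.7 kcal/mol, is larger than that of partner A, 25.4 kcal/mol. Against these stands an electronic interaction energy of -31.8 kcal/mol between the two distorted partners at the transition state at B3LYP-D3(BJ)/def2-SVP in the gas phase.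

Geometry is the next question, beginning with the bond that methane gives up. The calculation has C8-H8 measuring 1.10 Å at the reactant end of the path and C8-H8 measuring 1.49 Å at the transition state. On this distance, the forecast of 1.35 Å for C8-H8 came out 0.14 Å too short. The new carbon-carbon bond has C5-C8 measuring 1.54 Å at the product end of the path and C5-C8 measuring 2.64 Å at the transition state. The forecast of 2.30 Å for C5-C8 came out 0.34 Å too short. The new bond to hydrogen at C7 has C7-H8 measuring 1.34 Å and C7-H8 measuring 1.11 Å at the product end of the path.

Lengths give one measure of the saddle point, and bonding gives another. The bond orders are of Wiberg's kind, in the IAO basis and the charges are IAO charges, at B3LYP-D3(BJ)/def2-SVP. The optimised structure has a bond order of 0.51 for C7-H8 at the transition state, a bond order of 0.44 for C8-H8 and a bond order of 0.24 for C5-C8. Within partner A it has a bond order of 1.33 for C5-N6. C7-H8 has made 56% of its change in bond order, and C8-H8 has made 55% of its change in bond order. C5-C8 has made 24% of its change in bond order. Along the path C7-H8 and C8-H8 change together. Looking at the motion across the saddle point, C8-H8 makes up 53% of the stretching of the three forming and breaking bonds in the imaginary mode, C7-H8 makes up 46% of the stretching of the three forming and breaking bonds in the imaginary mode, and C5-C8 makes up 0% of the stretching of the three forming and breaking bonds in the imaginary mode. The three forming and breaking bonds have made 45% of their change in bond order on average at the transition state. The blind forecast that the transition state would be central holds: this is a central transition state.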